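`O=c1o[cH:8][cH:2][cH:3][c:4]1C(F)(F)F.FC(F)[C:5]#[CH:1]>>O=C1O[C@H:8]2[CH:2]=[CH:3][C@:4]1(C(F)(F)F)[C:5](C(F)F)=[CH:1]2`

`O=c1o[cH:8][cH:2][cH:3][c:4]1Cl.FC(F)[C:5]#[CH:1]>>O=C1O[C@H:8]2[CH:2]=[CH:3][C@:4]1(Cl)[C:5](C(F)F)=[CH:1]2`

Each of the two reactions drawn here, read from left to right, is a Diels-Alder reaction of a 2-pyrone with an alkyne.

The trifluoromethyl member and the chloro member differ in one group: the substituent on C4 of the pyrone, which is a trifluoromethyl group in the trifluoromethyl member and a chlorine atom in the chloro member. Everything else in the two drawings is shared. The pyrone is a six-membered ring of the ring oxygen, the lactone carbonyl carbon and the four carbons C8, C2, C3 and C4. The ring oxygen joins C8 to the carbonyl carbon, and C4 is bonded to the carbonyl carbon on the other side. C8, C2 and C3 each carry one hydrogen, and the diene unit runs from C4 through C3 and C2 to C8. The partner in each reaction is a terminal alkyne: C1 carries a hydrogen and C5 a difluoromethyl group.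

Two bonds form, C4-C5 and C8-C1, and none breaks. C3-C2 rises to a double bond, C4-C3 and C2-C8 drop to single bonds, and the triple bond C5-C1 becomes a double bond. The varied group sits directly on a reacting atom: C4 is one end of the new bond C4-C5, which joins the carbon bearing that group to the carbon bearing the difluoromethyl group. Each product is a bridged bicyclic lactone with C4 and C8 as bridgeheads. Three two-atom bridges link them: the carbonyl carbon with the ring oxygen, C3 with C2, and C5 with C1. The varied group stays on C4 in the product.

Both members' barriers are counted from the separated molecules; one set of geometries, from B3LYP-D3(BJ)/def2-SVP, serves both kinds of energy, and the harmonic frequencies come from there too; no lower barrier is named where the two lie within 1.0 kcal/mol; all barriers here come from one level, B3LYP-D3(BJ)/def2-SVP, in the gas phase; a free energy here means 298.15 K and an ideal gas at 1 atm for every molecule; from two separated molecules a barrier in free energy also counts the free motion that is lost when the two move as one at the saddle point, which the electronic energy leaves out.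

The trifluoromethyl member comes to a barrier of 17.3 kcal/mol in electronic energy, the chloro member to one of 16.1 kcal/mol: the two lie 1.2 kcal/mol apart, and the chloro member has the lower barrier.

The trifluoromethyl member's barrier stands at 31.7 kcal/mol and the chloro member's at 29.9 kcal/mol in free energy: the two lie 1.8 kcal/mol apart, and the chloro member has the lower barrier.

From electronic energy to free energy the trifluoromethyl member's barrier moves by +14.4 kcal/mol and the chloro member's by +13.8 kcal/mol; the gap, the chloro member's barrier less the trifluoromethyl member's, goes from -1.2 kcal/mol to -1.8 kcal/mol: a move of 0.6 kcal/mol.

Across 533 counted pairs of 315 reactions in this class, a gap moves by 0.6 kcal/mol in the median where a barrier moves by 13.3 kcal/mol (sizes alone), and by 1.9 kcal/mol or less in eight pairs of ten; 344 of the pairs have a gap that is called in electronic energy: in free energy the order is kept in 265 of these, turned round in 4 and too close to call in 75; the count holds this pair too.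

As for a further pair of this class, what the gap is in electronic energy serves as the estimate in free energy, and 1.9 kcal/mol is what eight of ten keep within; a barrier by itself moves by 13.3 kcal/mol in the median, at least twice as far as a gap (0.6 kcal/mol); these numbers leave aside how near the harmonic treatment comes to the truth.

This pair's own move of the gap, 0.6 kcal/mol, lies within the 1.9 kcal/mol of eight in ten; the order of the two holds, with the chloro member the lower in electronic energy as in free energy.

How often such an estimate holds was counted on some computed cases of the class; for further cases it may hold less often.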